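`CN(C)C(=O)[C@@:1]1(C)[CH2:9][N:5](C)[C:3]1=O`

A: Read the groups off the drawing. C1 carries a methyl group and a dimethylamide group, and it is bonded to the ring carbonyl carbon C3 and to the methylene carbon C9. N5 carries a methyl group and is bonded to C9 and C3. C3 carries a doubly bonded oxygen, and C1 also holds a second carbonyl carbon, that of the dimethylamide group, outside the ring.

B: Then the ring of the drawn reactant has four atoms, one of them nitrogen.

A: Yes. The step as drawn is this: `CN(C)C(=O)[C@@:1]1(C)[CH2:9][N:5](C)[C:3]1=O>>CN(C)C(=O)[C:1](C)=[CH2:9].C[N:5]=[C:3]=O`

A: The step drawn here, read from left to right, is a [2+2] cycloreversion of a beta-lactam to an alkene and an isocyanate.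

B: The left side holds one molecule and the right side two, the alkene and the isocyanate. Count what has to change. C1-C3 breaks and C9-N5 breaks, and C1-C9 rises to a double bond.

A: N5-C3 rises to a double bond as well, and the isocyanate carries the methyl group on N5 while the alkene keeps the dimethylamide group on C1. C1-C3 and C9-N5 share no atom, and each of the remaining ring bonds, C1-C9 and N5-C3, joins one to the other.

B: Then walk the path from the reactant end.

A: The setting, unless another is named: electronic energy, B3LYP-D3(BJ)/def2-SVP, the gas phase, with a barrier measured from the minimum at the reactant end of the path. Charges are IAO charges and bond orders are Wiberg bond orders in the IAO basis. On C1-C3 and C9-N5, at 3% of the stretch of the path in which the bonds change, the electronic energy at B3LYP-D3(BJ)/def2-SVP in the gas phase is 32.1 kcal/mol above the minimum at the reactant end of the path, with C1-C3 at 1.53 Å (bond order 0.90), C9-N5 at 1.71 Å (0.85).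

B: Where does the transition state lie?

A: The transition state is reached at 57% of the stretch of the path in which the bonds change. At the transition state the two breaking bonds stand, on average, at 57% of their change in bond order; under 40% counts as early and over 60% as late, so it is central; the per cent of the stretch measures something else, the place on the way. The calculation gives a barrier that comes to 59.1 kcal/mol in electronic energy above the minimum at the reactant end of the path at B3LYP-D3(BJ)/def2-SVP in the gas phase. Beside it stands a barrier that comes to 59.5 kcal/mol in electronic energy above the minimum at the reactant end of the path at ωB97M-V/def2-TZVP//B3LYP-D3(BJ)/def2-SVP in the gas phase. The shape there is s-cis: the non-reacting carbonyl group on C1 has its oxygen on the same side of its bond to C1 as the forming double bond C1-C9.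

B: Do C1-C3 and C9-N5 change together or one after the other?

A: Along the path C9-N5 changes before C1-C3. C9-N5 has made half of its change by 42% of the stretch of the path in which the bonds change, and C1-C3 has made half of its change by 63% of that stretch. The path has a single stage.

B: Then look again at C1-C3 and C9-N5.

A: Along those two bonds, at 74% of the stretch of the path in which the bonds change, the electronic energy at B3LYP-D3(BJ)/def2-SVP in the gas phase is 54.7 kcal/mol above the minimum at the reactant end of the path, with C1-C3 at 2.03 Å (bond order 0.27), C9-N5 at 2.43 Å (0.07). The path goes on beyond the point at 74% of that stretch: the energy there is still 45.4 kcal/mol above the minimum at the product end of the path. The step carries a 9.3 kcal/mol reaction energy in electronic energy between the minima at the two ends of the path at B3LYP-D3(BJ)/def2-SVP in the gas phase.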